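The reaction is `COC(OC)[C:6]#[N+:4][CH-:1][C:3](C#N)=[CH2:7]>>COC(OC)[C:6]1=[N:4][CH:1]=[C:3](C#N)[CH2:7]1`. C6 carries a carbon bearing two methoxy groups and one hydrogen, and C6 is drawn with a triple bond to N4, the atom with the formal positive charge. N4 is bonded to C1, which has one hydrogen and the formal negative charge. C1 is bonded to C3, and C3 holds the cyano group and the methylene end C7. The chain C6, N4, C1, C3, C7 thus runs through five atoms, and its two ends are the atoms that join.

The step drawn here, read from left to right, is a 1,5-electrocyclisation of a C-vinyl nitrile ylide.

C6-C7 forms. C1-C3 rises to a double bond and C3-C7 drops to a single bond, while C6-N4 is drawn triple on the left and double on the right. The product carries no formal charges, and its ring has five members.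

One saddle point can be quoted as several numbers, all of them correct, so the word barrier needs a closer look. How high does the saddle point stand above the reactant? From which minimum is it counted? How far does the figure move when the same geometries go to other levels?

What follows is electronic energy at ωB97M-V/def2-TZVP on geometries from B3LYP-D3(BJ)/def2-SVP in the gas phase, with each barrier counted from the reactant at its lowest located minimum, wherever nothing else is named. On that footing the step has a barrier of 10.2 kcal/mol in electronic energy above the reactant at its lowest located minimum at ωB97M-V/def2-TZVP//B3LYP-D3(BJ)/def2-SVP in the gas phase.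

The path also offers a starting point of its own, the minimum at which it begins. From there the step shows a barrier of 10.2 kcal/mol in electronic energy above the minimum at the reactant end of the path at ωB97M-V/def2-TZVP//B3LYP-D3(BJ)/def2-SVP in the gas phase.

Now the level of theory, with the structures left untouched. With the saddle point and the minima on both sides kept as optimised at B3LYP-D3(BJ)/def2-SVP, the barrier in electronic energy above the reactant at its lowest located minimum in the gas phase comes to 11.8 kcal/mol at B3LYP-D3(BJ)/def2-SVP, 12.3 kcal/mol at B3LYP/6-31G(d), 10.7 kcal/mol at B3LYP-D3(BJ)/6-31G(d), 11.8 kcal/mol at M06-2X/6-31G(d) and 10.2 kcal/mol at ωB97M-V/def2-TZVP.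

Each of the three levels on the smaller basis can be set against the level of the geometries themselves. For the plain functional, from B3LYP-D3(BJ)/def2-SVP to B3LYP/6-31G(d)//B3LYP-D3(BJ)/def2-SVP the barrier, counted from the reactant at its lowest located minimum, moves by 0.5 kcal/mol: the two values count as about the same; both barriers are in electronic energy in the gas phase. With the correction added to that functional, from B3LYP-D3(BJ)/def2-SVP to B3LYP-D3(BJ)/6-31G(d)//B3LYP-D3(BJ)/def2-SVP the barrier, counted from the reactant at its lowest located minimum, falls by 1.1 kcal/mol; both barriers are in electronic energy in the gas phase. For the remaining functional, from B3LYP-D3(BJ)/def2-SVP to M06-2X/6-31G(d)//B3LYP-D3(BJ)/def2-SVP the barrier, counted from the reactant at its lowest located minimum, moves by 0.0 kcal/mol: the two values count as about the same; both barriers are in electronic energy in the gas phase.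

Where does the step lead? The step has a reaction energy of -51.7 kcal/mol in electronic energy between the minima at the two ends of the path at ωB97M-V/def2-TZVP//B3LYP-D3(BJ)/def2-SVP in the gas phase. The path shows a reaction energy of -44.4 kcal/mol in electronic energy between the minima at the two ends of the path at B3LYP-D3(BJ)/def2-SVP in the gas phase.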